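The forecaster had before it only the drawn structures, the list of bonds that change, the level and the medium; no energy, no distance and no bond order from the calculation was available to it. What the structures show is this. The reactant `N[CH:8]1[C:6](=O)[O:2][CH2:4]1` is a ring of four atoms, C8, C6, O2 and C4, with an amino group on C8 and a carbonyl oxygen on C6. The products are `N[CH:8]=[C:6]=O` and `[O:2]=[CH2:4]`. In the same step C8-C4 breaks and C6-O2 breaks. Within the two fragments, C8-C6 rises to a double bond and C4-O2 rises to a double bond. No new bond appears between atoms that were unconnected.

From this the forecaster reasoned that a four-membered ring splitting into two pieces would have to pass through a twisted, uneven transition state with some charge separation. It expected the climb to be costly for that reason. The forecaster thought that the amino group would ease the climb by supporting the electron density gathering on C8, though that reason is probably mistaken: an amino group is a lone-pair donor and mainly stabilises positive or radical character on its carbon. On the geometry, the forecaster judged the acyl carbon-oxygen bond to be the more polar of the two and mistook it for the weaker, though such an ester bond is stronger than the carbon-carbon single bond. It therefore expected C6-O2 to stretch further than C8-C4 at the saddle point, and it expected C8-C4 to remain the tighter contact. The forecaster also assumed that the ring opening would cost energy overall, since bonding would be given up in exchange for two small unsaturated molecules. With a costly climb and an unfavourable balance, it expected a transition state lying past the midpoint of the path.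

The geometry of the ring comes before any energy. The calculation gives a C8-C4 distance of 1.56 Å at the reactant end of the path and a C6-O2 distance of 1.37 Å. At the saddle point, where the reacting atoms still form a ring of four, it finds 2.49 Å for C8-C4 and 1.91 Å for C6-O2 at the transition state. The stationary point carries a single imaginary frequency of 355i cm-1. For the electronic description a convention is needed: charges are IAO charges and bond orders are Wiberg bond orders in the IAO basis, at B3LYP-D3(BJ)/def2-SVP. On that footing, the bond order of C8-C4 at the transition state, 0.20, is smaller than that of C6-O2, 0.34. For the two bonds within the fragments the calculation gives C8-C6 with a bond order of 1.40 at the transition state and C4-O2 with a bond order of 1.57. As a measure of overall advance, the two breaking bonds have made 74% of their change in bond order on average. As for the course of the events, along the path the bonds change in one stage.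

The energies require their own convention: barriers are counted from the minimum at the reactant end of the path; unless something else is named they are given in electronic energy, in the gas phase, at M06-2X/def2-TZVP//B3LYP-D3(BJ)/def2-SVP. The calculation gives a barrier of 57.6 kcal/mol in electronic energy above the minimum at the reactant end of the path at M06-2X/def2-TZVP//B3LYP-D3(BJ)/def2-SVP in the gas phase. The balance between the ends of the path is a reaction energy of 34.8 kcal/mol in electronic energy between the minima at the two ends of the path at M06-2X/def2-TZVP//B3LYP-D3(BJ)/def2-SVP in the gas phase.

The verdicts can now be taken item by item. On the carbon-carbon contact, the blind forecast of 1.95 Å for C8-C4 at the transition state came out 0.54 Å too short. On the acyl carbon-oxygen contact, the forecast of 2.05 Å for C6-O2 came out 0.14 Å too long, which counts as a hit. On the place of the saddle point along the path, the blind forecast that the transition state would be late holds: the saddle point is late. On the height of the climb, the blind forecast of 45.0 kcal/mol for the barrier in electronic energy above the minimum at the reactant end of the path at M06-2X/def2-TZVP//B3LYP-D3(BJ)/def2-SVP in the gas phase came out 12.6 kcal/mol too low.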